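`N[C:3](=O)[N+:1]([O-:9])=[C:7](N)N`

C3-O9 has to be made and C3-N1 has to be broken in the step `N[C:3](=O)[N+:1]([O-:9])=[C:7](N)N>>N[C:3](=O)[O:9][N:1]=[C:7](N)N`. In this step a carbon-oxygen bond forms and a carbon-nitrogen bond breaks; the steps of its class, steps that start from one molecule, taken from a public data set and computed anew, all share this pattern of bonds between the same elements. The sorting looks at the changing bonds and at which of them share an atom, at nothing beyond in the molecule; the members hold up to 10 non-hydrogen atoms. The reactant `N[C:3](=O)[N+:1]([O-:9])=[C:7](N)N` is a neutral molecule of eight non-hydrogen atoms, and N1 is the atom that links its three parts. This nitrogen has three neighbours: C3, O9 and C7. It carries a formal positive charge, while O9, which is bonded to N1 alone, carries a formal negative charge. C3 is a carbonyl carbon: besides N1 it bears a doubly bonded oxygen and an amino group. C7 is joined to N1 by a double bond as drawn and bears two amino groups of its own. C3 and O9 are both attached to N1, which places them one atom apart, and the new bond joins these two neighbours of the same nitrogen. In the product `N[C:3](=O)[O:9][N:1]=[C:7](N)N` the carbonyl carbon C3 bears O9 in place of N1, and O9 is a bridging oxygen with single bonds to C3 and N1. The formal charges are gone, and N1 now has two neighbours, O9 and C7. Geometries from B3LYP-D3(BJ)/def2-SVP; on them electronic energies in the gas phase, barriers from the minimum at the reactant end of the path. The barrier of this step: 41.7 kcal/mol at B3LYP-D3(BJ)/def2-SVP; 38.7 kcal/mol at ωB97M-V/def2-TZVP; the move, -3.0 kcal/mol. Eight of ten of the 145 steps of its class computed alike show a move between -2.4 kcal/mol and +2.8 kcal/mol, with a median of +0.6 kcal/mol: this step lies under the lower end of that span. Here the allowance outweighs the class's median move, +0.6 kcal/mol; for a next step computed alike expect the barrier at ωB97M-V/def2-TZVP within 3.0 kcal/mol of its barrier at B3LYP-D3(BJ)/def2-SVP plus the class's median: it held in eight of ten or more of these steps. Left as it stands, this step's 41.7 kcal/mol at B3LYP-D3(BJ)/def2-SVP lies 3.0 kcal/mol from its barrier at ωB97M-V/def2-TZVP; with the median added the sum reads 42.3 kcal/mol and misses by 3.6 kcal/mol: outside the allowance; on this step the median added makes the miss larger, not smaller. This step belongs to the 145 steps counted.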